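Start with the groups on and next to the reacting atoms in `F[C+]([CH:5]=[CH2:8])/[CH:9]=[CH:1]/F>>FC1=[CH:9][C@H:1](F)[CH2:8][CH+:5]1`. C1 carries a fluorine and one hydrogen, while C8 is a methylene end with two hydrogens. C5 and C9 each hold one hydrogen, and the carbon between them carries a second fluorine and the formal positive charge. What must change? You can read that off the drawing: C8-C1 forms, C8-C5 drops to a single bond, C9-C1 drops to a single bond, and the bond between C9 and the central fluorine-bearing carbon rises to a double bond. The product `FC1=[CH:9][C@H:1](F)[CH2:8][CH+:5]1` is a five-membered ring. Its formal positive charge stands on C5. The step drawn here, read from left to right, is a 4 pi electrocyclic ring closure of a pentadienyl cation.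

Now ask two things. How high is the saddle point above the reactant? And which number do you get when you change the kind of energy, the level or the medium? First fix the convention: the level is ωB97M-V/def2-TZVP//B3LYP-D3(BJ)/def2-SVP in the gas phase and the energies are given in electronic energy, unless something else is named; a barrier is counted from the reactant at its lowest located minimum. The calculation finds a barrier of 18.8 kcal/mol in electronic energy above the reactant at its lowest located minimum at ωB97M-V/def2-TZVP//B3LYP-D3(BJ)/def2-SVP in the gas phase.

Now go through the kinds of energy, one at a time. Zero-point energy is the vibrational energy that a molecule keeps even at absolute zero. With that term included, you reach a barrier of 18.1 kcal/mol in electronic energy with zero-point energy above the reactant at its lowest located minimum at ωB97M-V/def2-TZVP//B3LYP-D3(BJ)/def2-SVP in the gas phase. What about enthalpy? There you have a barrier of 17.4 kcal/mol in enthalpy above the reactant at its lowest located minimum at ωB97M-V/def2-TZVP//B3LYP-D3(BJ)/def2-SVP in the gas phase. Free energy comes next, with a barrier of 19.2 kcal/mol in free energy (harmonic, 1 atm) above the reactant at its lowest located minimum at ωB97M-V/def2-TZVP//B3LYP-D3(BJ)/def2-SVP in the gas phase. Treat the low modes another way and you find a barrier of 19.1 kcal/mol in free energy (low modes after Grimme, 1 atm) above the reactant at its lowest located minimum at ωB97M-V/def2-TZVP//B3LYP-D3(BJ)/def2-SVP in the gas phase. Change the standard state, and the harmonic treatment gives a barrier of 19.2 kcal/mol in free energy (harmonic, 1 M) above the reactant at its lowest located minimum at ωB97M-V/def2-TZVP//B3LYP-D3(BJ)/def2-SVP in the gas phase. The treatment of low modes after Grimme then gives a barrier of 19.1 kcal/mol in free energy (low modes after Grimme, 1 M) above the reactant at its lowest located minimum at ωB97M-V/def2-TZVP//B3LYP-D3(BJ)/def2-SVP in the gas phase.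

Next, keep the geometries and change the level. Side by side, the barrier in electronic energy above the reactant at its lowest located minimum in the gas phase, always with the saddle point and the minima on both sides as optimised at B3LYP-D3(BJ)/def2-SVP, comes to 22.7 kcal/mol at B3LYP-D3(BJ)/def2-SVP, 23.5 kcal/mol at B3LYP/6-31G(d), 19.8 kcal/mol at PBE0-D3(BJ)/def2-SVP, 17.7 kcal/mol at PBE0-D3(BJ)/def2-TZVP and 18.8 kcal/mol at ωB97M-V/def2-TZVP. How far does each one move from the level of the geometries? To begin with, going from B3LYP-D3(BJ)/def2-SVP to B3LYP/6-31G(d)//B3LYP-D3(BJ)/def2-SVP, in electronic energy in the gas phase, moves the barrier, counted from the reactant at its lowest located minimum, by 0.8 kcal/mol, which counts as about the same. Next, going from B3LYP-D3(BJ)/def2-SVP to PBE0-D3(BJ)/def2-SVP//B3LYP-D3(BJ)/def2-SVP, in electronic energy in the gas phase, lowers the barrier, counted from the reactant at its lowest located minimum, by 2.9 kcal/mol. Then, going from B3LYP-D3(BJ)/def2-SVP to PBE0-D3(BJ)/def2-TZVP//B3LYP-D3(BJ)/def2-SVP, in electronic energy in the gas phase, lowers the barrier, counted from the reactant at its lowest located minimum, by 5.0 kcal/mol.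

Finally, turn to the medium. For the first solvent, going from the gas phase to a conductor-like polarizable continuum model of acetonitrile at B3LYP-D3(BJ)/def2-SVP, in electronic energy, lowers the barrier, counted from the reactant at its lowest located minimum, by 4.7 kcal/mol. With the second model of that solvent, going from the gas phase to the SMD (solvation model based on density) continuum model of acetonitrile at B3LYP-D3(BJ)/def2-SVP, in electronic energy, lowers the barrier, counted from the reactant at its lowest located minimum, by 6.2 kcal/mol. For the other solvent, going from the gas phase to a conductor-like polarizable continuum model of toluene at B3LYP-D3(BJ)/def2-SVP, in electronic energy, lowers the barrier, counted from the reactant at its lowest located minimum, by 2.7 kcal/mol. With its second model, going from the gas phase to the SMD (solvation model based on density) continuum model of toluene at B3LYP-D3(BJ)/def2-SVP, in electronic energy, lowers the barrier, counted from the reactant at its lowest located minimum, by 3.5 kcal/mol.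

And where does the step lead? The step shows a reaction energy in electronic energy between the minima at the two ends of the path at B3LYP-D3(BJ)/def2-SVP in the gas phase that comes to 3.6 kcal/mol. It also shows a reaction energy in electronic energy between the minima at the two ends of the path at ωB97M-V/def2-TZVP//B3LYP-D3(BJ)/def2-SVP in the gas phase that comes to -0.2 kcal/mol.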